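The bonds to be made and broken, named by their atom labels, stand in the reaction `C1CC1[NH2+:8][BH3-:3].COCC[CH:5]=[O:9]>>C1CC1[NH:8][BH2:3].COCC[CH2:5][OH:9]`. As drawn, from left to right, this step is a transfer of two hydrogens from an amine borane to a carbonyl group. H3-C5 forms and B3-H3 breaks, H3 passing from B3 to C5; H8-O9 forms and H8-N8 breaks, H8 passing from N8 to O9. The amine borane `[BH3-:3][NH2+:8]C1CC1` has N8 bonded to B3, to H8, to one other hydrogen and to a carbon of a ring of three carbons. N8 bears a formal positive charge and B3 a formal negative charge, and B3 carries H3 and two other hydrogens. The aldehyde `COCC[CH:5]=[O:9]` has C5 double-bonded to O9; C5 also bears one hydrogen and a two-carbon chain that ends in a methoxy group. In the alcohol `COCC[CH2:5][OH:9]`, C5-O9 drops to a single bond, C5 carries two hydrogens, one of them the former H3, and O9 carries the former H8. In `[BH2:3][NH:8]C1CC1`, N8 and B3 bear no formal charge, with one hydrogen on N8 and two on B3. All barriers rest on electronic energies from B3LYP-D3(BJ)/def2-SVP; a solvent model enters by single points alone, on the geometries optimised in the gas phase; each barrier stands above the separated molecules. From a conductor-like polarizable continuum model of acetonitrile to the SMD (solvation model based on density) continuum model of acetonitrile this step's barrier goes from 6.5 kcal/mol to 7.8 kcal/mol, a shift of +1.3 kcal/mol with the change of model. Across the 292 steps counted in this class, a median shift of +1.4 kcal/mol is found, and a span of +1.1 kcal/mol to +1.6 kcal/mol for eight of ten; this step is one of the counted; it lies within that span. With a further step of the class in view, the barrier in the conductor-like model of acetonitrile plus 1.4 kcal/mol serves as the estimate of the one in the SMD model of acetonitrile; the margin that goes with the estimate is 0.3 kcal/mol (so far does the span reach from its median); the margin speaks of the shift alone and leaves open whether either model is right. Taking this step as the case, 6.5 kcal/mol plus 1.4 kcal/mol is 7.9 kcal/mol, while the SMD model of acetonitrile gives 7.8 kcal/mol, and that leaves 0.1 kcal/mol, inside the margin; had nothing been added, 1.3 kcal/mol would lie between the two.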